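Note to self on this one. The forecaster could see the structures, the bonds that change, the level, the medium and what was asked, and it could see no number of the calculation. The step as drawn is `C[Si](C)(C)O/[CH:9]=[CH:7]/[CH2:4][O:8][C:2](C(F)(F)F)=[NH:5]>>C[Si](C)(C)O[C@H:9]([CH:7]=[CH2:4])[NH:5][C:2](C(F)(F)F)=[O:8]`. As drawn, from left to right, this step is a [3,3]-sigmatropic rearrangement of an allylic imidate to an amide (the Overman type).

Reading the left side first: C9 carries the silyloxy group and is doubly bonded to C7. C7 is joined to C4, C4 to O8 and O8 to C2. C2 carries the trifluoromethyl group and is doubly bonded to N5. The chain N5, C2, O8, C4, C7, C9 therefore holds six atoms, and its two ends are the atoms that bond. N5-C9 forms and O8-C4 breaks. As drawn, C2-O8 rises to a double bond and C4-C7 rises to a double bond, while N5-C2 drops to a single bond and C7-C9 drops to a single bond.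

The forecaster reasoned that the silyloxy group on C9 would take up positive charge from the allyl fragment as O8-C4 stretched. It reasoned that the trifluoromethyl group on C2 would make O8 the end of a better leaving group. It thought the same group would make N5 a weaker nucleophile. The forecaster expected O8-C4 to be stretched at the saddle point and N5-C9 to stay long. The forecaster concluded that the transition state would be central. The forecaster reasoned that a polarized saddle point stabilized by the silyloxy group would bring the barrier down relative to an unsubstituted allylic imidate.

Now to the calculation. For the energies, what follows is free energy (low modes after Grimme, 1 atm) at M06-2X/def2-TZVP on geometries from B3LYP-D3(BJ)/def2-SVP in the gas phase, with each barrier counted from the reactant at its lowest located minimum, wherever nothing else is named. Start to finish, the step comes with a -17.1 kcal/mol reaction energy at M06-2X/def2-TZVP//B3LYP-D3(BJ)/def2-SVP in the gas phase, in free energy (low modes after Grimme, 1 atm), between the reactant and the product, each at its lowest located minimum. For the climb itself the calculation gives a barrier of 30.2 kcal/mol at M06-2X/def2-TZVP//B3LYP-D3(BJ)/def2-SVP in the gas phase, in free energy (low modes after Grimme, 1 atm), above the reactant at its lowest located minimum. The blind forecast of 23.0 kcal/mol for the barrier in free energy (low modes after Grimme, 1 atm) above the reactant at its lowest located minimum at M06-2X/def2-TZVP//B3LYP-D3(BJ)/def2-SVP in the gas phase lies 7.2 kcal/mol under the calculated value.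

Next, the geometry. The transition state is a chair: the six atoms of the ring in which the bonds form and break lie roughly as in the chair form of cyclohexane, not as in its boat form. The breaking bond comes with O8-C4 at 1.46 Å at the reactant end of the path and O8-C4 at 2.12 Å at the transition state. The forecast of 2.05 Å for O8-C4 is 0.07 Å shorter than the calculated value and counts as a hit. For the forming bond the optimised path has N5-C9 at 1.47 Å at the product end of the path and N5-C9 at 2.36 Å at the transition state. The forecast of 2.30 Å for N5-C9 is 0.06 Å shorter than the calculated value and counts as a hit.

How far has each bond come? The charges are IAO charges and the bond orders are of Wiberg's kind, in the IAO basis, at B3LYP-D3(BJ)/def2-SVP. At C2 the transition state has a bond order of 1.42 for C2-O8 at the transition state and a bond order of 1.55 for N5-C2. Along the carbon chain there are a bond order of 1.53 for C4-C7 and a bond order of 1.36 for C7-C9. The two bonds that form and break show a bond order of 0.20 for N5-C9 and a bond order of 0.27 for O8-C4. In the ring the calculation places -0.32 e on O8 at the reactant end of the path and -0.47 e on O8 at the transition state. For C9 it places 0.10 e on C9 at the reactant end of the path and 0.22 e on C9 at the transition state.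

Back to the two bonds. N5-C9 has covered 21% of the way to its product bond order, and O8-C4 has covered 70% of the way to its product bond order. On average the two forming and breaking bonds stand at 45% of their change in bond order. At the transition state, N5-C9 is less advanced than O8-C4. Along the path O8-C4 changes before N5-C9, and the path runs in one stage. The blind forecast that the transition state would be central holds: the saddle point is central.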